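In `C[C@@:1](O)([O:2]O)[CH2:8][NH2:9]>>C[C@:1](O)([NH2:9])[CH2:8][O:2]O`, the carbon C1 carries a methyl group, a hydroxyl group, the hydroperoxy group attached through O2 and the methylene carbon C8, and C8 in turn carries the amino group attached through N9.

The class of this step gathers steps that start from one molecule, drawn from two public data sets and recomputed alike, in each of which, as here, a carbon-nitrogen bond forms, a carbon-oxygen bond forms, a carbon-nitrogen bond breaks and a carbon-oxygen bond breaks. Membership goes by the changing bonds and by which of them share an atom, not by what else the molecule bears; the largest member has 10 non-hydrogen atoms.

The reactant is an open chain of seven non-hydrogen atoms with no ring as drawn, and its two reacting carbons are directly bonded to each other. C1 is a stereocentre with four different groups, whereas C8 bears two hydrogens. O2 is bonded to C1 and to a second oxygen, which bears a hydrogen. N9 bears two hydrogens. In this step C1-O2 breaks, C8-N9 breaks, C1-N9 forms and C8-O2 forms. Each of the four atoms C1, O2, C8 and N9 belongs to two of these changing bonds, and at the saddle point these reacting atoms form a ring of four atoms. In the product, C1 bears the amino group through the new C1-N9 bond, on the same carbon as the hydroxyl group, and C8 bears the hydroperoxy group through the new C8-O2 bond.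

On geometries from B3LYP-D3(BJ)/def2-SVP throughout: electronic energies in the gas phase, with barriers from the minimum at the reactant end of the path. The barrier of this step: 85.8 kcal/mol at B3LYP/def2-SVP; 85.9 kcal/mol at B3LYP-D3(BJ)/def2-SVP; the move, +0.1 kcal/mol. For that change the class's median is -0.2 kcal/mol over 107 steps computed alike; eight of ten lie between -0.8 kcal/mol and +0.3 kcal/mol; this step lies inside that span. A small median move, -0.2 kcal/mol: the allowance is what to mind; for a next step computed alike expect the barrier at B3LYP-D3(BJ)/def2-SVP within 0.6 kcal/mol of its barrier at B3LYP/def2-SVP plus the class's median: in the class itself that held for eight of ten or more of the steps. If nothing is added, this step's barrier at B3LYP/def2-SVP is 0.1 kcal/mol off the one at B3LYP-D3(BJ)/def2-SVP; once the median is added the distance is 0.3 kcal/mol (the sum: 85.6 kcal/mol): within the allowance; on this step the median added makes the miss larger, not smaller. The 107 steps counted include this step.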